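Which bonds have to be made and broken when these two molecules join in `COC(=O)[N-:8][N+:2](C)=[CH2:1].C[Se][CH:6]=[CH2:9]>>COC(=O)[N:8]1[N:2](C)[CH2:1][C@@H:6]([Se]C)[CH2:9]1`, and what does each reacting atom carry?

As drawn, from left to right, this step is a 1,3-dipolar cycloaddition of an azomethine imine to an alkene.

Two bonds have to be made: C1-C6 and N8-C9. Nothing drawn has to break outright. Two double bonds give way instead: C1-N2 drops to a single bond, and C6-C9 drops to a single bond.

Now take the molecules one at a time. The azomethine imine, `[CH2:1]=[N+:2](C)[N-:8]C(=O)OC`, is a chain of three reacting atoms, with N2 in the middle. C1 is a methylene end, double-bonded to N2 and carrying two hydrogens. N2 carries a methyl group and a formal positive charge. N8, bonded to N2 by a single bond, carries a formal negative charge and a methoxycarbonyl group.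

The alkene, `[CH2:9]=[CH:6][Se]C`, is methyl vinyl selenide. Its double bond joins C6 and C9. C6 carries one hydrogen and a methylseleno group, attached through selenium. C9 is a methylene end with two hydrogens.

Read the labels and you can see how the ends pair up. The methylene end C1 is joined to C6, the carbon that bears selenium, while N8 is joined to the methylene end C9.

What is new in the product, `COC(=O)[N:8]1[CH2:9][C@H:6]([Se]C)[CH2:1][N:2]1C`, is a five-membered ring of N8, N2, C1, C6 and C9, closed by the two new bonds. Both formal charges are gone, and C6 now bears a stereocentre's four different groups, with the configuration as drawn.

Geometries from B3LYP-D3(BJ)/def2-SVP; on them electronic energies in the gas phase, barriers from the complex of the two partners. From the separated molecules this step's barrier at B3LYP-D3(BJ)/def2-SVP reads 0.5 kcal/mol; they first bind to a complex 10.3 kcal/mol below them, and from that complex the barriers here are counted. One caution: in a basis of this size each partner borrows the other's basis functions once the two are close, which lowers the complex and the transition state by a few kcal/mol against the separated molecules (basis-set superposition). +1.9 kcal/mol: by so much this step's barrier moves from B3LYP-D3(BJ)/def2-SVP, 10.8 kcal/mol, to B3LYP-D3(BJ)/def2-TZVP, 12.7 kcal/mol. Eight of ten of the 133 steps of its class computed alike show a move between +1.6 kcal/mol and +2.9 kcal/mol, with a median of +2.3 kcal/mol: this step lies inside that span. What to allow for on a next step of this class computed alike: 0.7 kcal/mol around the barrier at B3LYP-D3(BJ)/def2-SVP with the class's median added, as in eight of ten or more of these steps. For this step too the sum came within the allowance: 13.1 kcal/mol, 0.4 kcal/mol from its barrier at B3LYP-D3(BJ)/def2-TZVP; taken as it is, the barrier at B3LYP-D3(BJ)/def2-SVP misses that at B3LYP-D3(BJ)/def2-TZVP by 1.9 kcal/mol; this step is itself among the 133 steps counted.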